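`CO/[C:4](=[N:5]\C)[N-:2][N+:6]#[C:9]c1ccc(Br)cc1`

Three groups sit at the reacting atoms as drawn: a para-bromophenyl group on C9, a methyl group on N5 and a methoxy group on C4, the carbon that stands between N5 and N2. The step as drawn is `CO/[C:4](=[N:5]\C)[N-:2][N+:6]#[C:9]c1ccc(Br)cc1>>CO[c:4]1[n:5](C)[c:9](-c2ccc(Br)cc2)[n:6][n:2]1`.

As drawn, from left to right, this step is a ring closure of an N-imidoyl nitrile imine to a 4H-1,2,4-triazole.

On the left stands an open chain whose one ring is the benzene ring of the aryl group, with bromine opposite the point where C9 is attached. C4 is bonded to N5 by a double bond and to N2 by a single bond. N2 is bonded in turn to N6, and N6 is bonded to C9 by a triple bond. N2 carries a formal negative charge and N6 a formal positive charge, and the molecule as a whole is neutral. The two atoms that must join are N5 and C9.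

On the right stands a neutral molecule with a new five-membered ring of three nitrogens and two carbons beside the benzene ring, and it carries no formal charges. The atoms of the new ring, in order, are C4, N5, C9, N6 and N2. One bond is new, C9-N5, and it closes that ring. No link between two atoms is gone in the drawing. The other changes lie in bonds already present: N2-C4 rises to a double bond, C4-N5 drops to a single bond, and C9-N6 drops from a triple to a double bond. N5 is now bonded to three carbons: C4, C9 and the carbon of its methyl group.

All energies are electronic energies in the gas phase; one set of geometries, optimised at B3LYP-D3(BJ)/def2-SVP, serves both levels; reaction energies are differences between the reactant and the product, each at its lowest located minimum. From B3LYP-D3(BJ)/def2-SVP to ωB97M-V/def2-TZVP this step's reaction energy goes from -51.1 kcal/mol to -59.0 kcal/mol: the reaction energy shifts by -7.9 kcal/mol. Over 65 counted steps of this class, the median shift is -7.5 kcal/mol and eight of ten fall between -8.4 kcal/mol and -6.3 kcal/mol; this step, one of those counted, lies inside that span. As to a further step of the class, its reaction energy at B3LYP-D3(BJ)/def2-SVP less 7.5 kcal/mol stands for the one at ωB97M-V/def2-TZVP, with a margin of 1.2 kcal/mol, as far as that span reaches from the median; that margin is on the change of level alone. For this step the rule yields -51.1 kcal/mol less 7.5 kcal/mol, that is -58.6 kcal/mol; at ωB97M-V/def2-TZVP the calculation gives -59.0 kcal/mol; the two values lie 0.4 kcal/mol apart, inside the margin; taken over unchanged, the value at B3LYP-D3(BJ)/def2-SVP would lie 7.9 kcal/mol from the one at ωB97M-V/def2-TZVP.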